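Begin at the reactant end of the path and trust only what the drawing shows: `C/[C:10](=[CH:8]/[CH-:6][N+:5](c1ccc(Br)cc1)=[CH2:1])[CH3:4]>>C[C:10](/[CH:8]=[CH:6]\[N:5](c1ccc(Br)cc1)[CH3:1])=[CH2:4]`. On the left, N5 carries a bromophenyl ring and a formal positive charge. It is double-bonded to the methylene carbon C1 and single-bonded to C6, and C6 carries the formal negative charge. From C6 the chain runs to C8, and C8 is double-bonded to C10. C10 bears two methyl groups, and one of them is C4, which holds H4. As drawn, from left to right, this step is a [1,6] shift of hydrogen from a methyl group, cis to the dipole on the far carbon of the vinyl group, to the methylene end of a vinyl azomethine ylide, giving an N-methyl-1-aminodiene.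

Check that against the atoms. One bond forms, H4-C1, and one breaks, H4-C4. Count the chain between the two carbons that trade H4: C4, C10, C8, C6, N5, C1, six atoms with both ends included. As drawn, C4-C10 rises to a double bond, C8-C6 rises to a double bond, C10-C8 drops to a single bond and N5-C1 drops to a single bond. On the right, C1 is a methyl carbon on N5, C4 is a methylene end, and no formal charge remains. The second methyl group on C10 is drawn unchanged, and so is the bromophenyl ring on N5.

A drawing carries no energies and no bond orders. Those need terms of their own. The setting, unless another is named: electronic energy, B3LYP-D3(BJ)/def2-SVP, the gas phase, with a barrier measured from the minimum at the reactant end of the path. Bond orders are Wiberg bond orders in the IAO basis and charges are IAO charges.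

The drawing leaves open the height of the summit of this passage and its place on the way. Where does the transition state lie, with H4 between C4 and C1? The transition state is reached at 35% of the stretch of the path in which the bonds change. Look there at C1 and C4, the two carbons that share H4: the point at 35% of the stretch of the path in which the bonds change has an electronic energy at B3LYP-D3(BJ)/def2-SVP in the gas phase of 2.8 kcal/mol above the minimum at the reactant end of the path, with 1.55 Å for H4-C1 (bond order 0.32), 1.25 Å for H4-C4 (0.61).

How high is the barrier, then? The calculation finds a 2.8 kcal/mol barrier at B3LYP-D3(BJ)/def2-SVP in the gas phase, in electronic energy, above the minimum at the reactant end of the path. Next to that comes a 5.6 kcal/mol barrier at ωB97M-V/def2-TZVP//B3LYP-D3(BJ)/def2-SVP in the gas phase, in electronic energy, above the minimum at the reactant end of the path.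

Is this transition state early or late in its bonds? At the transition state the two forming and breaking bonds stand, on average, at 31% of their change in bond order; under 40% counts as early and over 60% as late, so it is early; the per cent of the stretch measures something else, the place on the way. The path has a single stage.

Look at H4 once more. How firmly does C4 still hold it, and how firmly C1? The point at 72% of the stretch of the path in which the bonds change has an electronic energy at B3LYP-D3(BJ)/def2-SVP in the gas phase of 14.9 kcal/mol below the minimum at the reactant end of the path, with 1.11 Å for H4-C1 (bond order 0.85), 1.80 Å for H4-C4 (0.09). The point at 72% of that stretch is not the path's end: its energy stands 11.3 kcal/mol above the minimum at the product end of the path. The step carries a reaction energy of -26.2 kcal/mol at B3LYP-D3(BJ)/def2-SVP in the gas phase, in electronic energy, between the minima at the two ends of the path.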